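`c1ccc([CH:7]=[N+:2]=[N-:4])cc1.C[C:9]1=[CH:8]C1`

A phenyl group and a hydrogen sit on C7 of the one reactant, while the other reactant has a methyl group on C9 and a hydrogen on C8: `c1ccc([CH:7]=[N+:2]=[N-:4])cc1.C[C:9]1=[CH:8]C1>>C[C@@:9]12C[C@@H:8]1[C@H:7](c1ccccc1)[N:2]=[N:4]2`. As drawn, from left to right, this step is a 1,3-dipolar cycloaddition of a diazo compound to an alkene. The diazo compound is phenyldiazomethane, `[N-:4]=[N+:2]=[CH:7]c1ccccc1`, a chain of C7, N2 and N4 attached to the phenyl ring through C7, with a formal positive charge on N2 and a formal negative charge on N4. The alkene is methylcyclopropene, `C[C:9]1=[CH:8]C1`, a three-membered ring in which C8 and C9 are the doubly bonded carbons and a methylene carbon links them. The product, `C[C@@:9]12C[C@@H:8]1[C@H:7](c1ccccc1)[N:2]=[N:4]2`, is one bicyclic molecule that carries no formal charge. On the product side two bonds are new: C7-C8 forms and N4-C9 forms. C7-N2 drops to a single bond, and C8-C9 drops to a single bond. The new five-membered ring runs through C7, N2, N4, C9 and C8, and it shares C8-C9 with the three-membered ring. The product is drawn with a defined configuration at C7, C8 and C9. Each reaction energy is taken between the separate, relaxed molecules of the two sides; one set of geometries, optimised at B3LYP-D3(BJ)/def2-SVP, serves both levels; all energies are electronic energies in the gas phase. From B3LYP-D3(BJ)/def2-SVP to ωB97M-V/def2-TZVP this step's reaction energy goes from -52.8 kcal/mol to -60.2 kcal/mol; that is a shift of -7.4 kcal/mol. For this class (719 counted steps), shifts run from -7.4 kcal/mol to -4.4 kcal/mol in eight cases of ten, with a median of -5.9 kcal/mol; this step, one of those counted, lies at the lower end of that span. For a further step in this class, the class's rule gives its reaction energy at ωB97M-V/def2-TZVP as the one at B3LYP-D3(BJ)/def2-SVP less 5.9 kcal/mol, allowing 1.5 kcal/mol, as far as that span reaches from the median; it is the shift's spread that the margin measures: how near either level comes to the true value is another matter. Applied to this step, the rule turns -52.8 kcal/mol into -58.7 kcal/mol (less 5.9 kcal/mol), where ωB97M-V/def2-TZVP gives -60.2 kcal/mol; 1.5 kcal/mol apart, inside the margin.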